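In `C/[CH:8]=[S+:7]/[O-:2].O=C(c1ccco1)[CH:4]=[CH2:5]>>C[C@@H:8]1[S:7][O:2][CH2:5][C@H:4]1C(=O)c1ccco1`, C8 carries a methyl group and a hydrogen and is double-bonded to S7, which bears O2; the formal charges are positive on S7 and negative on O2. In the other molecule, C4 carries a hydrogen and the carbonyl group that links it to the furan ring, and C5 is a terminal methylene. C8-C4 and O2-C5 form, and a ring of five atoms closes through C8, S7, O2, C5 and C4. In the same step, C8-S7 and C4-C5 each drop to a single bond. The step drawn here, read from left to right, is a 1,3-dipolar cycloaddition of a sulfine (a thiocarbonyl oxide) to an alkene.

The forecaster reasoned that the carbon-sulfur pi bond of the sulfine was weak and that the dipole lacked strong stabilisation. It reasoned that the electron-poor alkene should pair well with the electron-rich oxygen end. The forecaster judged the barrier from these two features. The forecaster expected the reaction to run downhill, since two new sigma bonds would replace two pi bonds. It expected the carbon-sulfur pi bond to be the weak one of that pair. It thought that the weak sulfur-oxygen single bond and the lost conjugation of the vinyl group with the ketone would offset part of this gain.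

What follows is electronic energy at ωB97M-V/def2-TZVP on geometries from B3LYP-D3(BJ)/def2-SVP in the gas phase wherever nothing else is named, with each barrier counted from the separated molecules. The transition state computed for this step is the exo one. The calculation gives a barrier in electronic energy above the separated molecules at ωB97M-V/def2-TZVP//B3LYP-D3(BJ)/def2-SVP in the gas phase that comes to 16.9 kcal/mol. On the height of this climb, the blind forecast of 14.0 kcal/mol for the barrier in electronic energy above the separated molecules at ωB97M-V/def2-TZVP//B3LYP-D3(BJ)/def2-SVP in the gas phase was 2.9 kcal/mol too low.

The first correction brings in the vibrational zero point, with a barrier in electronic energy with zero-point energy above the separated molecules at ωB97M-V/def2-TZVP//B3LYP-D3(BJ)/def2-SVP in the gas phase that comes to 18.6 kcal/mol. Next comes a barrier in enthalpy above the separated molecules at ωB97M-V/def2-TZVP//B3LYP-D3(BJ)/def2-SVP in the gas phase that comes to 17.9 kcal/mol. The free energy of activation is the difference in free energy between the saddle point and the separated molecules, the quantity that enters the rate constant in transition state theory. The harmonic treatment of the vibrations yields a barrier in free energy (harmonic, 1 atm) above the separated molecules at ωB97M-V/def2-TZVP//B3LYP-D3(BJ)/def2-SVP in the gas phase that comes to 31.6 kcal/mol. The low modes, treated separately, yield a barrier in free energy (low modes after Grimme, 1 atm) above the separated molecules at ωB97M-V/def2-TZVP//B3LYP-D3(BJ)/def2-SVP in the gas phase that comes to 32.4 kcal/mol. The standard state comes next, and the harmonic treatment now gives a barrier in free energy (harmonic, 1 M) above the separated molecules at ωB97M-V/def2-TZVP//B3LYP-D3(BJ)/def2-SVP in the gas phase that comes to 29.7 kcal/mol. In that standard state, the low-mode treatment gives a barrier in free energy (low modes after Grimme, 1 M) above the separated molecules at ωB97M-V/def2-TZVP//B3LYP-D3(BJ)/def2-SVP in the gas phase that comes to 30.5 kcal/mol.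

As to the level of theory, with the saddle point and the minima on both sides kept as optimised at B3LYP-D3(BJ)/def2-SVP, the barrier in electronic energy above the separated molecules in the gas phase comes to 5.5 kcal/mol at B3LYP-D3(BJ)/def2-SVP, 10.1 kcal/mol at M06-2X/6-311+G(d,p), 5.1 kcal/mol at PBE0-D3(BJ)/def2-SVP, 10.8 kcal/mol at ωB97X-D/def2-SVP and 16.9 kcal/mol at ωB97M-V/def2-TZVP. In the first pairing, set against B3LYP-D3(BJ)/def2-SVP, M06-2X/6-311+G(d,p)//B3LYP-D3(BJ)/def2-SVP raises the barrier, counted from the separated molecules, by 4.6 kcal/mol, both in electronic energy in the gas phase. In the second, set against B3LYP-D3(BJ)/def2-SVP, ωB97X-D/def2-SVP//B3LYP-D3(BJ)/def2-SVP raises the barrier, counted from the separated molecules, by 5.4 kcal/mol, both in electronic energy in the gas phase. In the third, set against B3LYP-D3(BJ)/def2-SVP, PBE0-D3(BJ)/def2-SVP//B3LYP-D3(BJ)/def2-SVP moves the barrier, counted from the separated molecules, by 0.4 kcal/mol, which counts as about the same, both in electronic energy in the gas phase.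

A continuum solvent enters last, and going from the gas phase to a conductor-like polarizable continuum model of acetonitrile at B3LYP-D3(BJ)/def2-SVP, in electronic energy, raises the barrier, counted from the separated molecules, by 3.0 kcal/mol. With the second model of that solvent, going from the gas phase to the SMD (solvation model based on density) continuum model of acetonitrile at B3LYP-D3(BJ)/def2-SVP, in electronic energy, raises the barrier, counted from the separated molecules, by 2.5 kcal/mol. For the other solvent, going from the gas phase to a conductor-like polarizable continuum model of toluene at B3LYP-D3(BJ)/def2-SVP, in electronic energy, raises the barrier, counted from the separated molecules, by 1.6 kcal/mol. Its second model completes the comparison: going from the gas phase to the SMD (solvation model based on density) continuum model of toluene at B3LYP-D3(BJ)/def2-SVP, in electronic energy, raises the barrier, counted from the separated molecules, by 1.7 kcal/mol.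

The path closes with a reaction energy of -28.0 kcal/mol in electronic energy between the minima at the two ends of the path at ωB97M-V/def2-TZVP//B3LYP-D3(BJ)/def2-SVP in the gas phase. The optimisation level gives a reaction energy of -32.2 kcal/mol in electronic energy between the minima at the two ends of the path at B3LYP-D3(BJ)/def2-SVP in the gas phase. The separate molecules show a reaction energy of -34.3 kcal/mol in electronic energy between the separate, relaxed molecules of the two sides at ωB97M-V/def2-TZVP//B3LYP-D3(BJ)/def2-SVP in the gas phase. The blind forecast of -30.0 kcal/mol for the reaction energy in electronic energy between the separate, relaxed molecules of the two sides at ωB97M-V/def2-TZVP//B3LYP-D3(BJ)/def2-SVP in the gas phase was 4.3 kcal/mol too high.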